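Start with what the drawing shows. The reactant `C/[CH:8]=[CH:2]/[CH2:7][O:5]/[CH:3]=[CH:6]\c1ccccn1` is an ether in which O5 links two unsaturated arms. On one side O5 is bonded to C3, and C3 is doubly bonded to C6, which carries a pyridyl ring. On the other side O5 is bonded to the methylene carbon C7, then comes the double bond between C2 and C8, and C8 bears a methyl group. The product `C[C@H:8]([CH:2]=[CH2:7])[C@H:6](c1ccccn1)[CH:3]=[O:5]` is an aldehyde with a vinyl group at its other end. To get there, C6-C8 forms and O5-C7 breaks. C3-O5 rises to a double bond, and so does C7-C2. C6-C3 drops to a single bond, and so does C2-C8. The reacting atoms make a ring of six atoms at the transition state, and its shape here is a boat.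

From the structures alone, the forecaster reasoned that a boat arrangement would cost extra energy against the staggered alternative. It reasoned that the pyridyl ring on C6 could spread out the radical character building there, and that the methyl group on C8 would help a little in the same way. The forecaster expected the two groups to be pushed toward one another, which should add to the climb. For the energy balance, the forecaster thought the new carbonyl group would be the driving force. It reasoned that the reactant would give up the link between its enol ether and the pyridine ring, and that an internal alkene would be traded for a terminal one, so the release should be trimmed.

Before any energy, the convention: the level is ωB97M-V/def2-TZVP//B3LYP-D3(BJ)/def2-SVP in the gas phase and the energies are given in electronic energy, unless something else is named; a barrier is counted from the reactant at its lowest located minimum. For this saddle point the calculation finds a barrier in electronic energy above the reactant at its lowest located minimum at ωB97M-V/def2-TZVP//B3LYP-D3(BJ)/def2-SVP in the gas phase that comes to 33.0 kcal/mol. On the height of the climb, the blind forecast of 31.0 kcal/mol for the barrier in electronic energy above the reactant at its lowest located minimum at ωB97M-V/def2-TZVP//B3LYP-D3(BJ)/def2-SVP in the gas phase was 2.0 kcal/mol too low, which counts as a hit. The two sides of the equation are separated by a reaction energy in electronic energy between the separate, relaxed molecules of the two sides at ωB97M-V/def2-TZVP//B3LYP-D3(BJ)/def2-SVP in the gas phase that comes to -15.1 kcal/mol. The blind forecast of -15.0 kcal/mol for the reaction energy in electronic energy between the separate, relaxed molecules of the two sides at ωB97M-V/def2-TZVP//B3LYP-D3(BJ)/def2-SVP in the gas phase was 0.1 kcal/mol too high, which counts as a hit.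

The same saddle point can be quoted with other figures. Keeping the structures of the saddle point and of the minima on both sides as B3LYP-D3(BJ)/def2-SVP gave them, the barrier in electronic energy above the reactant at its lowest located minimum in the gas phase is 26.0 kcal/mol at B3LYP-D3(BJ)/def2-SVP, 24.3 kcal/mol at B3LYP-D3(BJ)/6-31G(d), 24.7 kcal/mol at B3LYP-D3(BJ)/def2-TZVP and 33.0 kcal/mol at ωB97M-V/def2-TZVP. Set against B3LYP-D3(BJ)/def2-SVP, B3LYP-D3(BJ)/6-31G(d)//B3LYP-D3(BJ)/def2-SVP lowers the barrier, counted from the reactant at its lowest located minimum, by 1.7 kcal/mol, both in electronic energy in the gas phase. Likewise, set against B3LYP-D3(BJ)/def2-SVP, B3LYP-D3(BJ)/def2-TZVP//B3LYP-D3(BJ)/def2-SVP lowers the barrier, counted from the reactant at its lowest located minimum, by 1.2 kcal/mol, both in electronic energy in the gas phase.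

What remains is the surrounding medium. For acetonitrile, going from the gas phase to the SMD (solvation model based on density) continuum model of acetonitrile at B3LYP-D3(BJ)/def2-SVP, in electronic energy, moves the barrier, counted from the reactant at its lowest located minimum, by 0.6 kcal/mol, which counts as about the same. For toluene, going from the gas phase to the SMD (solvation model based on density) continuum model of toluene at B3LYP-D3(BJ)/def2-SVP, in electronic energy, moves the barrier, counted from the reactant at its lowest located minimum, by 0.4 kcal/mol, which counts as about the same.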